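`Clc1ccccc1[C@@H:2]1[CH:6]=[CH:1][O:3]1`

A chlorophenyl group sits on C2 of the reactant `Clc1ccccc1[C@@H:2]1[CH:6]=[CH:1][O:3]1`, and its chlorine stands on the ring carbon next to the one that bears C2. The step as drawn is `Clc1ccccc1[C@@H:2]1[CH:6]=[CH:1][O:3]1>>Clc1ccccc1/[CH:2]=[CH:6]/[CH:1]=[O:3]`. As drawn, from left to right, this step is a four-electron ring opening of a 2H-oxete.

What else sits at the reacting atoms? C2 carries one hydrogen, and C6 and C1 carry one hydrogen each. Beyond these hydrogens and the aryl group, the four atoms bear no substituent. The molecule is neutral, and no atom carries a formal charge.

How are those atoms joined in the reactant? The ring has four atoms, and going round it they read C2, C6, C1, O3. C6 and C1 share the double bond. O3 stands between C1 and C2, bonded to each by a single bond. C2 is the one saturated ring atom, and its four neighbours are O3, C6, the aryl carbon and its hydrogen. The drawing marks it as a stereocentre.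

Which bonds change? O3-C2 breaks, and the ring opens there. O3-C1 rises to a double bond. C6-C2 rises to a double bond. C1-C6 drops to a single bond. All of these changes lie among the same four atoms, and every hydrogen stays on its carbon. The chlorophenyl ring stands on none of these bonds.

What is new in the product? In `Clc1ccccc1/[CH:2]=[CH:6]/[CH:1]=[O:3]` the chain is open, C1 and O3 form an aldehyde group, and the new double bond between C2 and C6 is drawn trans, with the aryl group and the aldehyde carbon at opposite ends. The stereocentre is gone.

Gas phase, electronic energies, barriers from the reactant at its lowest located minimum; the geometries come from B3LYP-D3(BJ)/def2-SVP. From M06-2X/def2-TZVP to ωB97M-V/def2-TZVP this step's barrier goes from 25.4 kcal/mol to 22.7 kcal/mol: by -2.7 kcal/mol. Its class, 206 steps computed alike, has a median of -2.7 kcal/mol for that change, with eight of ten from -3.1 kcal/mol to -2.3 kcal/mol: this step lies inside that span. A next step of this class computed alike: its barrier at M06-2X/def2-TZVP plus the class's median, give or take 0.4 kcal/mol, is what to expect at ωB97M-V/def2-TZVP: it held in eight of ten or more of these steps. For this step the sum is 22.7 kcal/mol and the barrier at ωB97M-V/def2-TZVP 22.7 kcal/mol: 0.0 kcal/mol apart, within the allowance.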